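Note to self on this one. The forecaster could see the structures, the bonds that change, the level, the medium and what was asked; it could see no number from the calculation. The step as drawn: `C[C:2](=[O:7])[C:1](c1ccco1)=[C:6]=[O:3].C[C:10]#[CH:9]>>C[c:2]1[o:7][c:10](C)[cH:9][c:6](=[O:3])[c:1]1-c1ccco1`.

The step drawn here, read from left to right, is a [4+2] cycloaddition of an alpha-oxoketene with an alkyne to a 4H-pyran-4-one. Partner A is `C[C:2](=[O:7])[C:1](=[C:6]=[O:3])c1ccco1`, which bears C1, C2, O3, C6 and O7, and partner B is `[CH:9]#[C:10]C`, which bears C9 and C10. Reading the drawing: C1 bears the furan ring and is bonded to C2 and C6. C2 bears a methyl group and is double-bonded to O7, and C6 is double-bonded to both C1 and O3. In the alkyne, C9 carries the hydrogen and C10 carries the methyl group. Two bonds form, O7-C10 and C6-C9. The product holds a six-membered ring with one oxygen in it.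

The forecaster pictured O7 and C6 as the two ends of a four-atom unit, with the alkyne as the two-atom part. The forecaster judged C6 to be strongly electrophilic, with its in-plane orbital well exposed. It reasoned that the methyl group on C10 would favour positive character at C10, which would make C9 the nucleophilic end of the alkyne. C9 should then reach C6 first, and O7 should only be starting to engage C10. The forecaster expected C6-C9 to be the shorter forming distance at the transition state, and it expected O7-C10 to be clearly the longer one. It also expected an early transition state, since the structure should still be close to two separate molecules with only one bond substantially developed. The forecaster reasoned that alkynes were poorer partners than alkenes, and that a bimolecular step would cost entropy, and that these two costs would fix its figure for the free-energy barrier.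

Now the calculation. The optimised saddle point has C6-C9 measuring 1.96 Å at the transition state. The forecast of 2.20 Å for C6-C9 is 0.24 Å longer than the calculated value. The other forming bond shows O7-C10 measuring 2.38 Å. The forecast of 2.60 Å for O7-C10 is 0.22 Å longer than the calculated value. For scale, the product end has C6-C9 measuring 1.46 Å at the product end of the path and O7-C10 measuring 1.35 Å.

By bond order is meant the Wiberg bond order in the IAO basis, by charge the IAO charge, at B3LYP-D3(BJ)/def2-SVP. The saddle point carries a bond order of 0.40 for C6-C9 at the transition state and a bond order of 0.10 for O7-C10. Inside partner A, the same structure has a bond order of 1.37 for C1-C6, a bond order of 1.14 for C2-C1 and a bond order of 1.90 for C6-O3. In the alkyne of partner B it has a bond order of 2.44 for C10-C9.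

How far have the new bonds come? C6-C9 has covered 36% of the way to its product bond order, and O7-C10 has covered 9% of the way to its product bond order. The two forming bonds have made 23% of their change in bond order on average, alongside a synchronicity of 0.40 at the transition state. The blind forecast that the transition state would be early holds: the saddle point is early. Along the path the bonds change in one stage.

Charge flow between the partners comes next: partner B has given up 0.24 e of charge at the transition state, and partner A has taken up 0.24 e of charge at the transition state. Between the frontier orbitals of the pair, the gap from the HOMO of partner B to the LUMO of partner A at B3LYP-D3(BJ)/def2-SVP, 5.6 eV, is smaller than the gap from the HOMO of partner A to the LUMO of partner B at B3LYP-D3(BJ)/def2-SVP, 7.7 eV.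

Energies now. What follows is free energy (low modes after Grimme, 1 atm) at ωB97M-V/def2-TZVP on geometries from B3LYP-D3(BJ)/def2-SVP in the gas phase wherever nothing else is named, with each barrier counted from the separated molecules. On the split between the two partners, the 22.8 kcal/mol of electronic energy to distort partner A, the 7.5 kcal/mol of electronic energy to distort partner B and the electronic interaction energy of -16.2 kcal/mol between them add up to the barrier of 14.1 kcal/mol in electronic energy above the separated molecules at B3LYP-D3(BJ)/def2-SVP in the gas phase. For the whole step the calculation has a reaction energy in free energy (low modes after Grimme, 1 atm) between the separate, relaxed molecules of the two sides at ωB97M-V/def2-TZVP//B3LYP-D3(BJ)/def2-SVP in the gas phase that comes to -41.1 kcal/mol. On the height of the climb, the barrier in free energy (low modes after Grimme, 1 atm) above the separated molecules in the gas phase, always with the saddle point and the minima on both sides as optimised at B3LYP-D3(BJ)/def2-SVP, comes to 26.6 kcal/mol at B3LYP-D3(BJ)/def2-SVP, 32.3 kcal/mol at M06-2X/6-311+G(d,p), 33.9 kcal/mol at M06-2X/def2-TZVP, 25.5 kcal/mol at PBE0-D3(BJ)/def2-SVP and 32.6 kcal/mol at ωB97M-V/def2-TZVP. The blind forecast of 26.0 kcal/mol for the barrier in free energy (low modes after Grimme, 1 atm) above the separated molecules at ωB97M-V/def2-TZVP//B3LYP-D3(BJ)/def2-SVP in the gas phase lies 6.6 kcal/mol under the calculated value.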